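Bonds to make and break in `[CH3:5][OH:9].C/[N:8]=[CH:6]/CC(F)(F)F>>[CH2:5]=[O:9].C[NH:8][CH2:6]CC(F)(F)F`: H5-C5 breaks and H5-C6 forms, which carries H5 from one carbon to another; O9-H9 breaks and H9-N8 forms, which carries H9 from oxygen to nitrogen. Both molecules are neutral as drawn, and neither carries a formal charge. The hydrogen-giving partner is methanol, the smallest alcohol: C5 is its only carbon and bears three hydrogens, H5 among them, and O9 is its hydroxyl oxygen, bearing H9. The partner taking up the hydrogens is an imine, with C6 and N8 joined by a double bond. N8 bears a methyl group. C6 bears one hydrogen and a methylene group, and that methylene carries the trifluoromethyl group. The two hydrogens that travel start on neighbouring atoms of methanol and end on neighbouring atoms of the imine. C5-O9 rises to a double bond, which makes the alcohol into formaldehyde, with two hydrogens left on C5. C6-N8 drops to a single bond, and the imine becomes a secondary amine, with H9 new on N8 and H5 new on C6.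

This reaction's class has a card (a summary in numbers, counted over reactions of one class), which rests on 54 reactions of our own computing; each is, as drawn, an uncatalysed transfer of two hydrogens from an alcohol to an imine; without exception they pair an alkanol, a primary alcohol, or a secondary alcohol with a methyl group on the carbinol carbon, with an imine of formaldehyde, an N-methyl aldimine of another aldehyde or an imine of acetone; each holds 7 to 11 non-hydrogen atoms in all. The level is ωB97M-V/def2-TZVP//B3LYP-D3(BJ)/def2-SVP in the gas phase, the energies are electronic, and a barrier counts from the separated molecules. 29.4 kcal/mol is the card's median barrier, and 28.1 kcal/mol to 31.3 kcal/mol holds eight of ten of its barriers. The card checks itself: one member is left out and estimated by the median of the rest, and so each in turn; the mean miss is 1.0 kcal/mol, and for 85% of the members the estimate comes within two kcal/mol. The card's estimate for this reaction, made without it, comes to 29.4 kcal/mol. This reaction's own calculation finds a barrier of 30.9 kcal/mol. This reaction's barrier falls inside the span of eight of ten of the card's barriers. The estimate stands 1.5 kcal/mol too low, which is larger than the 1.0 kcal/mol that the card errs by on the mean. At the saddle point, in eight of ten of the card's reactions H5-C6 measures between 1.51 Å and 1.54 Å; the card's estimate is 1.53 Å, the calculated length 1.53 Å; in eight of ten of the card's reactions H9-N8 measures between 1.10 Å and 1.16 Å; the card's estimate is 1.14 Å, the calculated length 1.15 Å; in eight of ten of the card's reactions H5-C5 measures between 1.26 Å and 1.29 Å; the card's estimate is 1.28 Å, the calculated length 1.28 Å; in eight of ten of the card's reactions O9-H9 measures between 1.32 Å and 1.47 Å; the card's estimate is 1.38 Å, the calculated length 1.35 Å.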